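`COc1ccc([C:6]2=[CH:5][CH2:7][C:9](=[O:4])[C@@H:2]2C)cc1`

A methyl group and a hydrogen sit on C2, and a para-methoxyphenyl group sits on the neighbouring C6. C9 is a carbonyl carbon, bonded to O4, and C7 is a methylene carbon. The reaction as drawn is `COc1ccc([C:6]2=[CH:5][CH2:7][C:9](=[O:4])[C@@H:2]2C)cc1>>COc1ccc(/[C:6]([CH:5]=[CH2:7])=[CH:2]\C)cc1.[C-:9]#[O+:4]`.

As drawn, from left to right, this step is a cheletropic loss of carbon monoxide from a cyclic ketone to a diene.

What stands on each side? On the left is one molecule, a cyclic ketone whose five-membered ring holds one carbon-carbon double bond. On the right are two molecules: an open-chain diene that carries the para-methoxyphenyl group, and carbon monoxide, made up of C9 and O4.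

Which bonds are gone? Two bonds break, C7-C9 and C2-C9, and they are the two ring bonds of the carbonyl carbon. O4 remains the one partner of C9, and the ring is open.

Which bonds are new? No two atoms that were apart on the left are joined on the right. C7-C5 rises to a double bond. C6-C2 rises to a double bond. C5-C6 drops to a single bond. C9-O4, a double bond in the ketone, is drawn as a triple bond in carbon monoxide, with a formal negative charge on C9 and a formal positive charge on O4.

What do the ends of the diene carry? C7 is a terminal methylene group. C2 bears one hydrogen and the methyl group, and the drawing places that methyl group on the same side of C6-C2 as the para-methoxyphenyl group. C2 is a stereocentre on the left and none on the right.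

For both reaction energies the reactant side's energy is taken off the product side's: a difference between the separate, relaxed molecules of the two sides; everything here is at B3LYP-D3(BJ)/def2-SVP in the gas phase, the geometries and harmonic frequencies too; throughout this class one molecule becomes two; each species counts as an ideal gas at 1 atm, 298.15 K.

A correction of -15.5 kcal/mol leads from this step's reaction energy of 31.0 kcal/mol in electronic energy to 15.5 kcal/mol in free energy.

-12.7 kcal/mol is the entropy term by itself: splitting one molecule into two trades vibration for translation and rotation; zero-point energy and thermal enthalpy make up the other -2.8 kcal/mol of the correction.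

Over 8,144 computed steps of every class in which one molecule becomes two (up to 24 non-hydrogen atoms), the correction has a median of -15.1 kcal/mol, and four in five lie between -17.1 kcal/mol and -13.3 kcal/mol; where no class is known, take 15.1 kcal/mol off the electronic reaction energy and keep a margin of 2.0 kcal/mol. The margin is too narrow for some kinds of splitting, though, which take off about 18 kcal/mol.

In this one class 454 steps are counted: median correction -14.8 kcal/mol, four fifths of them between -15.3 kcal/mol and -14.1 kcal/mol; this step lies under that range.

On a further step of the class the estimate of the reaction energy in free energy is its electronic reaction energy less 14.8 kcal/mol, give or take 0.7 kcal/mol, as far as that range reaches from the median; the two margins come from how far the corrections scatter; the error of the level itself is in neither.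

For this step the coarser estimate is 15.9 kcal/mol, the computed value 15.5 kcal/mol: 0.4 kcal/mol away, inside the coarser rule's margin of 2.0 kcal/mol.

Worked with the class's median, 31.0 kcal/mol less 14.8 kcal/mol comes to 16.2 kcal/mol, 0.7 kcal/mol from the computed 15.5 kcal/mol, inside the class's margin of 0.7 kcal/mol; on this step the rule by the count of molecules is the closer of the two; a step beyond the end of the class's range that lies nearer the median can still lie inside the class's margin, which is that range's longer side. B3LYP-D3(BJ)/def2-SVP puts this step's electronic reaction energy too high: on the same geometries ωB97M-V/def2-TZVP gives +25.6 kcal/mol.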